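Notes for later. Look at the drawing first: `[CH:3]#[N+:7][CH2-:9].CCO[C:8]1=[CH:4]CCCC1>>CCO[C@:8]12CCCC[C@H:4]1[CH:3]=[N:7][CH2:9]2`. C8 carries the ethoxy group and is double-bonded to C4, which carries one hydrogen. Both of these alkene carbons are ring atoms. In the other partner, C3 carries one hydrogen and is triple-bonded to N7, which bears the plus charge. C9, on the far side of N7, is a methylene end with the minus charge.

The step drawn here, read from left to right, is a 1,3-dipolar cycloaddition of a nitrile ylide to an alkene.

Two bonds form, C3-C4 and C9-C8, while C4-C8 drops to a single bond and C3-N7 drops to a double bond. The product holds a five-membered ring fused to the six-membered one.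

The forecaster reasoned that a nitrile ylide was among the most reactive dipoles and would react readily with a simple alkene. It reasoned that the ethoxy group made this alkene a poor orbital match for a nucleophilic dipole. It expected bond formation at the substituted C8 to meet resistance. These effects should raise the barrier somewhat, but the forecaster judged the step facile all the same. The forecaster reasoned that two strong new sigma bonds would replace one alkene pi bond and the weak multiple bonding of the dipole. It expected a strongly exothermic step, with the new ring costing little.

Time for numbers: the level is ωB97M-V/def2-TZVP//B3LYP-D3(BJ)/def2-SVP in the gas phase, the energies are given in electronic energy and a barrier is counted from the separated molecules, unless something else is named. The calculation gives a barrier of 19.3 kcal/mol in electronic energy above the separated molecules at ωB97M-V/def2-TZVP//B3LYP-D3(BJ)/def2-SVP in the gas phase. The blind forecast of 13.0 kcal/mol for the barrier in electronic energy above the separated molecules at ωB97M-V/def2-TZVP//B3LYP-D3(BJ)/def2-SVP in the gas phase proved 6.3 kcal/mol too low.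

Now the kinds of energy, one at a time. Next comes a barrier of 20.6 kcal/mol in electronic energy with zero-point energy above the separated molecules at ωB97M-V/def2-TZVP//B3LYP-D3(BJ)/def2-SVP in the gas phase. Enthalpy gives a barrier of 20.0 kcal/mol in enthalpy above the separated molecules at ωB97M-V/def2-TZVP//B3LYP-D3(BJ)/def2-SVP in the gas phase. The calculation puts the free-energy count at a barrier of 32.7 kcal/mol in free energy (harmonic, 1 atm) above the separated molecules at ωB97M-V/def2-TZVP//B3LYP-D3(BJ)/def2-SVP in the gas phase.

The treatment of low modes after Grimme places each vibration's entropy between that of a harmonic oscillator and that of a free rotor, closer to the rotor the softer the vibration, while zero-point energy and enthalpy stay harmonic. With that treatment the count stands at a barrier of 33.1 kcal/mol in free energy (low modes after Grimme, 1 atm) above the separated molecules at ωB97M-V/def2-TZVP//B3LYP-D3(BJ)/def2-SVP in the gas phase.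

The standard state is the remaining switch. The harmonic treatment then gives a barrier of 30.8 kcal/mol in free energy (harmonic, 1 M) above the separated molecules at ωB97M-V/def2-TZVP//B3LYP-D3(BJ)/def2-SVP in the gas phase. The Grimme treatment gives a barrier of 31.2 kcal/mol in free energy (low modes after Grimme, 1 M) above the separated molecules at ωB97M-V/def2-TZVP//B3LYP-D3(BJ)/def2-SVP in the gas phase.

From where is all this counted? Up to here, from the separated molecules, and the other zero is the complex of the two partners. Counted from the complex of the two partners the barrier in electronic energy at B3LYP-D3(BJ)/def2-SVP in the gas phase is 5.8 kcal/mol higher than counted from the separated molecules. The depth of the complex is no sharp number here: in a double-zeta basis close partners borrow each other's basis functions, and that lowers both the complex and the transition state by a few kcal/mol against the separated molecules.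

Now the barriers from the complex itself. The count from there comes to a barrier of 23.1 kcal/mol in electronic energy above the complex of the two partners at ωB97M-V/def2-TZVP//B3LYP-D3(BJ)/def2-SVP in the gas phase. Its free-energy partner is a barrier of 25.3 kcal/mol in free energy (harmonic, 1 atm) above the complex of the two partners at ωB97M-V/def2-TZVP//B3LYP-D3(BJ)/def2-SVP in the gas phase.

Last, where the step leads. The step has a -69.9 kcal/mol reaction energy in electronic energy between the separate, relaxed molecules of the two sides at ωB97M-V/def2-TZVP//B3LYP-D3(BJ)/def2-SVP in the gas phase. The blind forecast of -50.0 kcal/mol for the reaction energy in electronic energy between the separate, relaxed molecules of the two sides at ωB97M-V/def2-TZVP//B3LYP-D3(BJ)/def2-SVP in the gas phase proved 19.9 kcal/mol too high. It also has a -61.9 kcal/mol reaction energy in electronic energy between the minima at the two ends of the path at ωB97M-V/def2-TZVP//B3LYP-D3(BJ)/def2-SVP in the gas phase. The geometry level gives a -53.1 kcal/mol reaction energy in electronic energy between the minima at the two ends of the path at B3LYP-D3(BJ)/def2-SVP in the gas phase.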